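A carbonyl group flanked by two methylene groups stands at the centre of the change in `COc1cccc([C:5]2=[C:8](Cl)[CH2:2][C:7](=[O:3])[CH2:1]2)c1>>COc1cccc([C:5]([C:8](Cl)=[CH2:2])=[CH2:1])c1.[C-:7]#[O+:3]`.

The step drawn here, read from left to right, is a cheletropic loss of carbon monoxide from a cyclic ketone to a diene.

What is the reactant? It is a cyclic ketone with a ring of five carbon atoms. C7 is the carbonyl carbon, double-bonded to O3, and its ring neighbours are the methylene carbons C1 and C2.

What sits on the rest of the ring? The ring double bond joins C5 and C8. C1 is bonded to C5, which carries an aryl group: a benzene ring with a methoxy group meta to C5. C2 is bonded to C8, which carries a chlorine atom.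

Which bonds break? Two bonds break, C2-C7 and C1-C7, and both belong to the carbonyl carbon. The drawing shows no new bond between atoms that were unbonded in the reactant.

What becomes of the four remaining ring carbons? C2-C8 rises to a double bond, and C5-C1 rises to a double bond. C8-C5 drops to a single bond. These four carbons make up the open-chain diene, with C8 and C5 as its inner atoms and C2 and C1 as its methylene ends.

What is the other product? It holds C7 and O3: carbon monoxide, drawn with a triple bond, a negative formal charge on C7 and a positive one on O3.

Every barrier here is an electronic energy at B3LYP-D3(BJ)/def2-SVP; no structure was relaxed in a solvent model: each such model acts on the gas-phase geometries as they are; each barrier stands above the reactant at its lowest located minimum.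

The barrier of this step is 56.9 kcal/mol in the gas phase, 57.9 kcal/mol in a conductor-like polarizable continuum model of toluene: a change of +1.0 kcal/mol.

In the class as counted, 453 steps, this change of medium moves the barrier by +1.1 kcal/mol in the median; +0.6 kcal/mol to +1.4 kcal/mol covers eight of ten steps; this step, itself counted, lies within that span.

For a further step that belongs to this class, add 1.1 kcal/mol to the value in the gas phase, and the result estimates that step's barrier in the conductor-like model of toluene, the margin being 0.5 kcal/mol, the farthest that the span runs from its median; the margin is on the shift alone, not on how true the continuum model is.

This step's barrier by the rule is 56.9 kcal/mol plus 1.1 kcal/mol, which is 58.0 kcal/mol; in the conductor-like model of toluene the calculation finds 57.9 kcal/mol; the gap, 0.1 kcal/mol, lies inside the margin; without the 1.1 kcal/mol of the rule the gap is 1.0 kcal/mol.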